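`CO[C-:1]([CH:3]=[CH2:2])[N+:7]#[C:6]C>>CO[C:1]1=[CH:3][CH2:2][C:6](C)=[N:7]1`

`C[C:6]#[N+:7][C-:1](c1ccc(C(F)(F)F)cc1)[CH:3]=[CH2:2]>>C[C:6]1=[N:7][C:1](c2ccc(C(F)(F)F)cc2)=[CH:3][CH2:2]1`

The two reactions drawn here belong to one class: read from left to right, each is a 1,5-electrocyclisation of a C-vinyl nitrile ylide.

The single change between the two structures stands on C1: the methoxy member carries a methoxy group there, bound through its oxygen, and the 4-(trifluoromethyl)phenyl member carries a benzene ring, bound through one ring carbon and bearing a trifluoromethyl group at the para position. Everything else in the two reactants is drawn alike. Each is an open chain of five heavy atoms, running C2, C3, C1, N7, C6. C1 bears the formal negative charge and N7 the formal positive charge. C2 is a terminal methylene, joined to C3 by a double bond, and C6 is triple-bonded to N7 and carries a methyl group.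

In both reactions C6-C2 forms and joins the two ends of the chain; no bond is drawn as breaking. C1-C3 rises to a double bond, and C3-C2 drops to a single bond. The varied group stands on neither end of the new bond. Its carbon, C1, lies two bonds from C2 through C3 and two bonds from C6 through N7, and it is one of the two atoms of C1-C3.

Each product is a neutral molecule with a five-membered ring that contains one nitrogen atom. In it, C2 is a ring methylene, N7 is double-bonded to C6, C6 keeps its methyl group and C1 keeps the varied group.

Both members' barriers are counted from the reactant at its lowest located minimum; the kind of energy and the medium stay the same throughout: electronic energy, in the gas phase; a gap is called only where it is larger than 1.0 kcal/mol; both levels are asked on one set of geometries, optimised at B3LYP-D3(BJ)/def2-SVP.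

At B3LYP-D3(BJ)/def2-SVP the barrier is 10.1 kcal/mol for the methoxy member and 11.5 kcal/mol for the 4-(trifluoromethyl)phenyl member, a gap of 1.4 kcal/mol with the methoxy member as the lower.

At B3LYP-D3(BJ)/def2-TZVP the calculation gives 9.6 kcal/mol for the methoxy member and 10.8 kcal/mol for the 4-(trifluoromethyl)phenyl member; between the two lies a gap of 1.2 kcal/mol, the methoxy member being the lower.

Going from B3LYP-D3(BJ)/def2-SVP to B3LYP-D3(BJ)/def2-TZVP, the barrier of the methoxy member moves by -0.5 kcal/mol, that of the 4-(trifluoromethyl)phenyl member by -0.7 kcal/mol; the gap between the two, counted as the 4-(trifluoromethyl)phenyl member's barrier less the methoxy member's, changes from +1.4 kcal/mol to +1.2 kcal/mol, by 0.2 kcal/mol.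

For the 112 pairs counted in this class, which 98 reactions make up, the sizes of the moves have these medians: 0.5 kcal/mol for a barrier, 0.2 kcal/mol for a gap; for eight of ten gaps the move is 0.5 kcal/mol or less; among the 57 pairs with a called gap at B3LYP-D3(BJ)/def2-SVP the order is the same at B3LYP-D3(BJ)/def2-TZVP for 51, the other way round for none and too close to call for 6; this pair is one of those counted.

For a further pair of this class, the gap at B3LYP-D3(BJ)/def2-TZVP is usually found within 0.5 kcal/mol of the gap at B3LYP-D3(BJ)/def2-SVP; a single barrier is another matter: its median move, 0.5 kcal/mol, is at least twice the gap's, 0.2 kcal/mol; what is counted is how the change of level carries through a pair, not the error of either level.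

This pair's gap moves by 0.2 kcal/mol, within the 0.5 kcal/mol that eight of ten keep; and the order stands: the lower barrier is the methoxy member's at B3LYP-D3(BJ)/def2-SVP and at B3LYP-D3(BJ)/def2-TZVP.

How often such an estimate holds was counted on some computed cases of the class; for further cases it may hold less often.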